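`O=C[CH2:2][C:7]([N:9]=[CH2:5])=[CH2:8]`

Start with the groups you can read off the drawing: an aldehyde group on the methylene carbon C2, and a terminal methylene carbon C8 and the nitrogen N9 on C7: `O=C[CH2:2][C:7]([N:9]=[CH2:5])=[CH2:8]>>O=C[CH2:2][CH2:8][C-:7]=[N+:9]=[CH2:5]`.

In this step a carbon-carbon bond forms, a carbon-carbon bond breaks, a carbon-nitrogen single bond becomes a double bond and a carbon-carbon double bond becomes a single bond; the steps of its class, steps that start from one molecule, taken from a public data set and computed anew, all share this pattern of bonds between the same elements. In the steps of one class the same bonds change and the same ones share an atom; the members have at most 10 non-hydrogen atoms.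

What is the reactant? It is an open chain with no ring in it: the aldehyde group at one end, then C2, then C7. C7 has three neighbours, holding C2 by a single bond, C8 by a double bond and N9 by a single bond. N9 in turn holds C5, a methylene end, by a double bond.

Which bonds must change? C2 changes its partner: C7-C2 breaks, and C8-C2 forms as a new bond. In the same step C8-C7 drops to a single bond and C7-N9 rises to a double bond. What do the reacting atoms look like at the saddle point? C2, C7 and C8 form a three-membered ring there, and N9 and C5 lie outside it.

And what is new in the product, again an open chain? C8 is now a methylene link between C2 and C7. C7 bears a formal negative charge and has two neighbours, C8 and N9. N9 bears a formal positive charge and two double bonds, one to C7 and one to C5.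

One level throughout, B3LYP-D3(BJ)/def2-SVP, geometries and harmonic frequencies included; 298.15 K, an ideal gas at 1 atm; in this class one molecule passes through the saddle point; each barrier is taken from the minimum at the reactant end of the path. From electronic to Gibbs free energy a barrier adds three changes: zero-point energy, thermal enthalpy, and entropy times minus the temperature. A correction of -1.7 kcal/mol leads from this step's barrier of 74.2 kcal/mol in electronic energy to 72.5 kcal/mol in free energy. In the 110 steps counted for this class the median correction is -1.6 kcal/mol, four in five from -2.5 kcal/mol to -0.8 kcal/mol; this step's correction lies inside that range. On a further step of the class take 1.6 kcal/mol off the electronic barrier and keep a margin of 0.9 kcal/mol: that held in at least four of five counted steps. The rule's answer for this step is 72.6 kcal/mol, the calculated barrier 72.5 kcal/mol; they part by 0.1 kcal/mol: inside the margin.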